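Structures first: `c1ccc(CO[C@](C#CC2CC2)(C(F)(F)F)c2cccn[c:2]2[O-:8])cc1.[CH3:7][Br:1]>>c1cc(ccc1)CO[C@](c1[c:2](nccc1)[O:8][CH3:7])(C#CC1CC1)C(F)(F)F.[Br-:1]`. The forecaster reasoned that O8 would be a delocalized anion. It thought the charge would be shared with the ring nitrogen and the ring carbons. In kind, the step is a displacement of halide from an alkyl halide by an aryloxide.

I read the drawing next. O8 sits on C2 of the pyridine ring. C7 is a methyl carbon bearing Br1. Two bonds change as drawn: O8-C7 forms and C7-Br1 breaks. I call the anion the substrate and the methyl halide the bromomethane.

Back to the forecast. The forecaster reasoned that the neighbouring quaternary carbon would withdraw further electron density. That should make O8 noticeably less basic than a simple alkoxide. It should also make O8 somewhat weaker than a plain phenoxide. The forecaster judged that bromide would be a good leaving group. It expected a clearly exothermic step. It expected a barrier above that of a localized anion. The forecaster thought that contacts of the methyl hydrogens with the oxygen or ring nitrogen would be partly lost at the transition state. It assumed a small entropy cost for the tight arrangement. The forecaster inferred one figure for the barrier from all this. It pictured C7-Br1 stretched from its normal length at the saddle point. It expected O8-C7 to be long there, compared with the product ether.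

That is the whole forecast. I turn to the calculation now.

OrbMol v2 (a neural network potential) yielded energies and geometries. Throughout, gas-phase free energy (low modes treated after Grimme, at 298 K and 1 atm) is meant, counted from the complex of the two partners, if nothing else is said.

I take the height of the step first. The calculation yields a barrier of 12.6 kcal/mol. The blind guess of 12.0 kcal/mol for the barrier lies 0.6 kcal/mol under the calculated value. The barrier rests on a single starting conformer.

Next I ask how far the bonds have changed. Here GFN2-xTB supplied charges and Wiberg bond orders. The saddle point carries an O8-C7 bond order of 0.33 in the transition state and a C7-Br1 bond order of 0.57. Beside these stands an O8-C2 bond order of 1.39.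

What about charge between the two partners? The substrate has given up charge at the transition state, and the bromomethane has taken up charge at the transition state.

Now the lengths, bromine side to begin with. The reactant has a C7-Br1 length of 1.97 Å in the path's first minimum, and the saddle point has C7-Br1 measuring 2.38 Å at the saddle point. The forecast of 2.32 Å for C7-Br1 is 0.06 Å shorter than the calculated value.

The oxygen side remains. The product has O8-C7 measuring 1.44 Å at the path's end, and the saddle point has O8-C7 at 2.02 Å in the transition structure. The guess of 2.02 Å for O8-C7 is exactly the calculated value. The potential stands in for ωB97M-V in def2-TZVPD.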